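The forecaster could see the two drawn sides of the step, the list of bonds that change, the level and the medium; no energy, length or bond order of the calculation was available to it. The reactants are `C=[CH:5]/[N:9]=[C:3](\C)N` and water, `[OH2:2]`, and the single product is `C=[CH:5][C:3](C)(N)[NH:9][OH:2]`. Read off these structures, the vinyl carbon C5 is bonded to N9 in the reactant and to C3 in the product. The bond N9-C5 breaks and the bond C3-C5 forms. The water molecule is divided on one atom: O2-H2 breaks, N9-H2 forms and N9-O2 forms. The bond C3-N9, drawn double in the reactant, drops to a single bond in the product, where C3 carries four substituents.

The forecaster reasoned that nothing in the structures would make these five changes help one another. It thought that the shift of the vinyl group and the splitting of water were coupled only through the electron pair of the carbon-nitrogen double bond. Donation from the amino group and support from the vinyl group were expected to count for little against the cost of the bonds given up. The forecaster judged the bonds made to be weaker than the bonds lost, and it singled out the nitrogen-oxygen bond as a feeble return for the oxygen-hydrogen bond. The product was therefore expected to lie above the reactants, and the transition state was expected to be late. The forecaster pictured the transfer of H2 as the most advanced part, so that N9-H2 should be close to a bonded length. The nitrogen-oxygen contact was thought to be the weakest of the new bonds, and it should remain stretched at the saddle point. With no second water molecule or base to assist, the forecaster expected a very high barrier.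

The geometry comes next. The saddle point of the calculation shows C3-C5 at 1.57 Å and N9-H2 at 1.16 Å and N9-O2 at 2.08 Å and N9-C5 at 1.99 Å and O2-H2 at 1.27 Å at the transition state. How much bonding stands at these distances is a matter of bond orders, and the charges are IAO charges and the bond orders are of Wiberg's kind, in the IAO basis, at B3LYP-D3(BJ)/def2-SVP on the data set's geometries. For the migrating carbon the calculation gives a C3-C5 bond order of 0.83 at the transition state and an N9-C5 bond order of 0.26. On the two bonds that N9 receives from water: the bond order of N9-H2 at the transition state, 0.56, and that of N9-O2, 0.52, are about the same. The water bond itself keeps an O2-H2 bond order of 0.34 at the transition state. Expressed as shares of the change between reactant and product, C3-C5 has made 85% of its change in bond order, and N9-O2 has made 53% of its change in bond order. Across all five bonds, the several forming and breaking bonds have made 68% of their change in bond order on average. The guess that the transfer of H2 would be the most advanced part does not hold: by these bond orders the shift of the vinyl group is further along.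

The energies need a convention: unless something else is named, an energy here is an electronic energy at B3LYP-D3/TZVP in the gas phase, and a barrier is counted from the separate reactants, each as the data set optimised it on its own. The saddle point and the energies, at B3LYP-D3/TZVP, come from the RGD1 data set, which assigned the saddle point to this reaction with a trained classifier and reports no path followed from it at a DFT level; ours, on the data set's geometries, are the bond orders and charges, at B3LYP-D3(BJ)/def2-SVP. For the forward direction the calculation gives a barrier of 91.8 kcal/mol in electronic energy at B3LYP-D3/TZVP in the gas phase (above the separate reactants, each as the data set optimised it on its own). The two sides are separated by a reaction energy of 34.1 kcal/mol in electronic energy at B3LYP-D3/TZVP in the gas phase (between the molecules of the two sides, each as the data set optimised it on its own). For the back reaction the calculation gives a 57.7 kcal/mol reverse barrier in electronic energy at B3LYP-D3/TZVP in the gas phase (above the product as the data set optimised it on its own).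

The verdicts can now be taken item by item. On the position of the saddle point: the blind forecast that the transition state would be late holds: the saddle point is late. On the bond from nitrogen to hydrogen: the blind forecast of 1.30 Å for N9-H2 at the transition state came out 0.14 Å too long, which counts as a hit. On the bond from nitrogen to oxygen: the forecast of 1.90 Å for N9-O2 came out 0.18 Å too short. On the height of the barrier: the blind forecast of 62.0 kcal/mol for the barrier in electronic energy at B3LYP-D3/TZVP in the gas phase (above the separate reactants, each as the data set optimised it on its own) came out 29.8 kcal/mol too low.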